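`c1(OC)ncc(-c2c[c:1]([NH:6][C:9](=[O:3])[C@@H:5]3[CH2:4]CC[N:8](C3)C)[c:7]3c(COC3)c2)cc1NS(C)(=O)=O`

C9 carries O3 and the piperidine ring through C5. N6 carries H6 and the aromatic ring through C1, and C7, beside C1, belongs to the fused ether ring. Here is the whole molecule: `c1(OC)ncc(-c2c[c:1]([NH:6][C:9](=[O:3])[C@@H:5]3[CH2:4]CC[N:8](C3)C)[c:7]3c(COC3)c2)cc1NS(C)(=O)=O` The moving part is C9-N6. No bond forms or breaks: this is a rotation around the carbon-nitrogen bond of an N-aryl amide. I want one source for every number. OrbMol v2 (a neural network potential) produced both geometries and energies. I set the forecast down first.

The forecaster saw a note on the starting form, the drawing and the kind of step, and no number. It took C9-N6 for an amide bond with partial double character, and it reasoned that turning this bond would break the donation of the nitrogen lone pair into the carbonyl. It placed C1 beside O3 at the start, with H6 toward C5 and within reach of the basic ring nitrogen N8, and it counted that contact as a little extra stability. The end form, it judged, lost the contact and pushed the aryl ring against the branched carbon C5 and its piperidine ring, a clash only softened by the twist that C7 and the fused ether ring already imposed, and it put the end above the start by more than for a simple anilide. It held the barrier below that of an alkyl amide, reasoning that the aryl group competed for the lone pair and that ortho crowding relieved some strain at the saddle point, while the loss of the contact between H6 and N8 pushed slightly the other way. At the saddle point it saw the lone pair decoupled from the carbonyl, leaving C9-N6 stretched toward a single bond.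

Now the calculation. OrbMol v2 approximates ωB97M-V in def2-TZVPD. I take the energies first. Counting starts at the starting form, in gas-phase electronic energy. The climb ends at a saddle point 19.0 kcal/mol above the start. A single initial conformer stands behind the barrier. The guess for the barrier, 16.5 kcal/mol, ended up 2.5 kcal/mol too low. The second minimum sits 7.0 kcal/mol above the first. That leaves 12.0 kcal/mol for the reverse step. On the end minus the start the forecaster gave 4.0 kcal/mol, which is 3.0 kcal/mol too low.

How far does the axis stretch? C9-N6 moves from 1.36 Å through 1.45 Å at the saddle to 1.38 Å. For the axis at the transition state the guess stood at 1.43 Å, 0.02 Å too short. C9-O3 is 1.22 Å in the first minimum, 1.20 Å in the transition state and 1.21 Å in the second minimum. The angle sum at N6 is 357° in the first minimum, about 340° in the transition structure and 356° in the second minimum.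

Which way do the ends go? C1 and H6 trade places: C1 is on the side of O3 in the first minimum, H6 in the second minimum. At the saddle point the torsion angle O3-C9-N6-H6 comes to 55°; it is about 165° in the first minimum and about 0° in the second minimum. In the first minimum the dihedral angle O3-C9-N6-C1 is about 5°, at the saddle point -72°, in the second minimum about -160°. At the saddle point C1 and H6 straddle the carbonyl plane and lean toward O3. Does the contact survive? The distance H6···N8 is 2.0 Å in the first minimum, 3.5 Å in the transition structure and 4.4 Å in the second minimum.

Does anything else move? The group joined through C1-N6 turns as well. The tilt about C1-N6, counted from flat, moves from about 45° through about 30° in the transition structure to about 65°. The group joined through C9-C5 turns as well. The torsion N6-C9-C5-C4 is about 105° in the first minimum, 175° at the saddle and about -170° in the second minimum. One last note. Just one of the two ways over the top was followed.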